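What sits on the reacting atoms? The reaction as drawn is `C[N-:6][N+:1]#[C:9]C(F)(F)F.CCC/[CH:2]=[CH:5]\C>>CCC[C@@H:2]1[C:9](C(F)(F)F)=[N:1][N:6](C)[C@@H:5]1C`. In the dipole, N6 carries a methyl group and a formal negative charge, N1 carries a formal positive charge, and C9 carries the trifluoromethyl group. In the alkene, C2 bears a propyl group and C5 a methyl group. Two bonds form, C9-C2 and N6-C5, while C2-C5 drops to a single bond and N1-C9 drops from a triple to a double bond. The product holds a ring of five atoms.

As drawn, from left to right, this step is a 1,3-dipolar cycloaddition of a nitrile imine to an alkene.

What could one say before any calculation? The forecaster reasoned that the dipole was a reactive, high-energy partner. It thought the trifluoromethyl group would make C9 the electrophilic end, a good match for the filled pi orbital of a dialkyl alkene. The forecaster reasoned that alkyl groups on both C2 and C5 would put the barrier above that of an unsubstituted alkene. It expected the reaction to run downhill, since two pi bonds would be traded for two new sigma bonds and the charge separation would disappear into a neutral ring. The forecaster assumed that the substituents would trim that release somewhat.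

A number needs a convention. The setting, unless another is named: electronic energy, ωB97M-V/def2-TZVP//B3LYP-D3(BJ)/def2-SVP, the gas phase, with a barrier measured from the separated molecules.

How high is the saddle point? The calculation gives a 7.5 kcal/mol barrier in electronic energy above the separated molecules at ωB97M-V/def2-TZVP//B3LYP-D3(BJ)/def2-SVP in the gas phase. The blind forecast of 14.5 kcal/mol for the barrier in electronic energy above the separated molecules at ωB97M-V/def2-TZVP//B3LYP-D3(BJ)/def2-SVP in the gas phase lies 7.0 kcal/mol over the calculated value.

Is that bare figure enough? Zero-point energy is the vibrational energy that a molecule keeps even at absolute zero. With it, the count stands at an 8.3 kcal/mol barrier in electronic energy with zero-point energy above the separated molecules at ωB97M-V/def2-TZVP//B3LYP-D3(BJ)/def2-SVP in the gas phase. Enthalpy comes next, with a 7.9 kcal/mol barrier in enthalpy above the separated molecules at ωB97M-V/def2-TZVP//B3LYP-D3(BJ)/def2-SVP in the gas phase.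

What about free energy? Here the computed value is a 22.7 kcal/mol barrier in free energy (harmonic, 1 atm) above the separated molecules at ωB97M-V/def2-TZVP//B3LYP-D3(BJ)/def2-SVP in the gas phase. Does the treatment of the low modes change the answer? Their treatment after Grimme yields a 22.6 kcal/mol barrier in free energy (low modes after Grimme, 1 atm) above the separated molecules at ωB97M-V/def2-TZVP//B3LYP-D3(BJ)/def2-SVP in the gas phase. The standard state remains to be checked, and its two counterparts are a 20.8 kcal/mol barrier in free energy (harmonic, 1 M) above the separated molecules at ωB97M-V/def2-TZVP//B3LYP-D3(BJ)/def2-SVP in the gas phase and a 20.7 kcal/mol barrier in free energy (low modes after Grimme, 1 M) above the separated molecules at ωB97M-V/def2-TZVP//B3LYP-D3(BJ)/def2-SVP in the gas phase.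

All of these count from the separated molecules. Is that the right place to start? The other zero is the complex of the two partners, the minimum at the reactant end of the path. From there the calculation shows an 11.3 kcal/mol barrier in electronic energy above the complex of the two partners at ωB97M-V/def2-TZVP//B3LYP-D3(BJ)/def2-SVP in the gas phase. The same zero carries a 13.1 kcal/mol barrier in free energy (low modes after Grimme, 1 atm) above the complex of the two partners at ωB97M-V/def2-TZVP//B3LYP-D3(BJ)/def2-SVP in the gas phase. How far apart do the two zeros lie? Counted from the complex of the two partners the barrier in electronic energy at B3LYP-D3(BJ)/def2-SVP in the gas phase is 6.4 kcal/mol higher than counted from the separated molecules. Keep basis-set superposition in mind: with a double-zeta basis, partners that sit close use each other's basis functions, so the complex and the saddle point both come out a few kcal/mol too low relative to the separated molecules.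

Where does the step lead? The path ends with a -70.3 kcal/mol reaction energy in electronic energy between the minima at the two ends of the path at ωB97M-V/def2-TZVP//B3LYP-D3(BJ)/def2-SVP in the gas phase. A second level gives a -63.1 kcal/mol reaction energy in electronic energy between the minima at the two ends of the path at B3LYP-D3(BJ)/def2-SVP in the gas phase. The separated molecules show a -74.3 kcal/mol reaction energy in electronic energy between the separate, relaxed molecules of the two sides at ωB97M-V/def2-TZVP//B3LYP-D3(BJ)/def2-SVP in the gas phase. The blind forecast of -52.0 kcal/mol for the reaction energy in electronic energy between the separate, relaxed molecules of the two sides at ωB97M-V/def2-TZVP//B3LYP-D3(BJ)/def2-SVP in the gas phase lies 22.3 kcal/mol over the calculated value.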